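Two bonds have to be made in `FC(F)(F)/[CH:9]=[CH:1]/[CH:8]=[CH2:6].Fc1cccc(C[CH:7]=[O:2])c1>>Fc1cccc(C[C@H:7]2[CH2:6][CH:8]=[CH:1][C@@H:9](C(F)(F)F)[O:2]2)c1`: C6-C7 and C9-O2. On the aldehyde side, C7-O2 drops to a single bond. Along the four-carbon chain, C6-C8 drops to a single bond, C1-C9 drops to a single bond, and C8-C1 rises to a double bond. The step drawn here, read from left to right, is a hetero-Diels-Alder reaction of a diene with a heterodienophile. The chain runs from the methylene end C6 through C8 and C1 to C9, which bears the trifluoromethyl group. The aldehyde carbon C7 carries a benzyl group with fluorine in the meta position of its ring. C7 and C9 become stereocentres in the product, whose drawn ring holds six atoms: O2, C7, C6, C8, C1 and C9. The double bond of that ring lies between C8 and C1.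

At the saddle point the reacting atoms form a ring of six atoms, with an endo arrangement. That saddle point and the minima on both sides were optimised at B3LYP-D3(BJ)/def2-SVP in the gas phase; every other level is a single point on those geometries. Two such levels stand beside it, M06-2X/6-311+G(d,p) and then M06-2X/def2-TZVP: the same functional with one basis set, then with another. How high does the saddle point stand above the separated molecules? How far does that height differ from one level to the next? What is the energy between the two sides of the reaction at each level? What follows is electronic energy at B3LYP-D3(BJ)/def2-SVP in the gas phase, with each barrier counted from the separated molecules, wherever nothing else is named.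

In the calculation, set against B3LYP-D3(BJ)/def2-SVP, M06-2X/6-311+G(d,p)//B3LYP-D3(BJ)/def2-SVP raises the barrier, counted from the separated molecules, by 5.8 kcal/mol; both barriers are in electronic energy in the gas phase. For the second single-point level, set against B3LYP-D3(BJ)/def2-SVP, M06-2X/def2-TZVP//B3LYP-D3(BJ)/def2-SVP raises the barrier, counted from the separated molecules, by 7.6 kcal/mol; both barriers are in electronic energy in the gas phase.

What, then, are the barriers themselves? As computed, the barrier in electronic energy above the separated molecules in the gas phase, always with the saddle point and the minima on both sides as optimised at B3LYP-D3(BJ)/def2-SVP, comes to 17.9 kcal/mol at B3LYP-D3(BJ)/def2-SVP, 23.7 kcal/mol at M06-2X/6-311+G(d,p) and 25.5 kcal/mol at M06-2X/def2-TZVP.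

Now the two ends of the path. The calculation gives a -28.5 kcal/mol reaction energy at B3LYP-D3(BJ)/def2-SVP in the gas phase, in electronic energy, between the separate, relaxed molecules of the two sides. With the first single-point level comes a -30.0 kcal/mol reaction energy at M06-2X/6-311+G(d,p)//B3LYP-D3(BJ)/def2-SVP in the gas phase, in electronic energy, between the separate, relaxed molecules of the two sides. The second single-point level gives a -29.0 kcal/mol reaction energy at M06-2X/def2-TZVP//B3LYP-D3(BJ)/def2-SVP in the gas phase, in electronic energy, between the separate, relaxed molecules of the two sides.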